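The bond that has to be broken in `COC(OC)[C@@:2]1(C)[C:9](=O)[CH:5]=[C:7]1C>>COC(OC)/[C:2](C)=[C:7](/C)[CH:5]=[C:9]=O` is C9-C2, and no pair of atoms that stands apart in the reactant has to be joined. The reactant is a ketone in a four-membered carbon ring that also holds one carbon-carbon double bond. The ring atoms run C2, C9, C5, C7, and C7 is bonded back to C2. C9 is the carbonyl carbon, and C5, which bears one hydrogen, is double-bonded to C7. C7 carries a methyl group. C2 is the stereogenic atom of the ring and carries a methyl group and a dimethoxymethyl group, whose central carbon bears two methoxy groups. The other three ring bonds change their drawn order: C5-C7 drops to a single bond, C7-C2 rises to a double bond, and C9-C5 rises to a double bond. The open-chain product has C9 doubly bonded to both C5 and oxygen, and its C7-C2 double bond is drawn with the dimethoxymethyl group on the same side as C5.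

A card (a summary in numbers, counted over reactions of one class) of this reaction's class rests on 31 reactions that we have computed ourselves; each is, as drawn, an electrocyclic ring opening of a cyclobutenone to a vinylketene; these reactions all start from a cyclobutenone with one group or two groups at position 4 and a substituted alkyl group at position 3 or 4; where a reaction has more than one path, the card counts the one that forms the new stereogenic double bond in the (Z) form. Measured from the minimum at the reactant end of the path, every barrier here is an electronic energy at ωB97M-V/def2-TZVP//B3LYP-D3(BJ)/def2-SVP in the gas phase. The card's barriers have a median of 30.5 kcal/mol; eight of ten lie between 24.9 kcal/mol and 32.5 kcal/mol. With each member left out in turn, the median of the others misses its barrier by 3.1 kcal/mol on the mean and comes within two kcal/mol for 45% of them. For this reaction, left out of the count, the card says 29.9 kcal/mol. This reaction's own calculation finds a barrier of 31.4 kcal/mol. That lies inside the span of the card's middle eight tenths. The estimate came out 1.5 kcal/mol too low, a miss smaller than the card's mean error of 3.1 kcal/mol. At the saddle point, C9-C2: between 2.09 Å and 2.18 Å in eight of ten of the card's reactions, 2.12 Å by the card's estimate, 2.18 Å in the calculation.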